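Question: what does the breakdown of `C=CCC(C)NO` into `C=CC` and `C=CNO` cost, and what does its transition state look like?

The forecaster could see the drawn structures, the list of bonds that change, and the method to be used. It could see no energy, no length and no bond order. The labelled reaction is `C=[CH:1][CH2:4][CH:5](C)[NH:3]O>>C[CH:5]=[CH2:4].C=[CH:1][NH:3]O`. In it N3-C1 forms, C4-C1 breaks and C5-N3 breaks, while C5-C4 rises to a double bond. The nitrogen atom N3 carries a hydroxyl group, C5 carries a methyl group, and C1 is one end of the vinyl group. The reacting atoms C1, C4, C5 and N3 close a ring of four atoms at the transition state.

The forecaster reasoned that an exchange of bonds through such a small ring would be geometrically and electronically unfavourable. It thought that no group in the molecule would help. The hydroxyl group on N3 was expected to offer no stabilising conjugation in the ring. The methyl group on C5 was expected to support the developing double bond only mildly. The forecaster argued that the vinyl group on C1 could not delocalise into the ring. It therefore expected a barrier above that of a six-centre process. The forecaster reasoned further that two bonds break while only one forms, and that the two separate products should lie not much below the reactant. It concluded that the transition state would be central. Both breaking bonds should then be considerably stretched without being severed.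

Geometry comes first. The breaking carbon-carbon bond starts with C4-C1 at 1.50 Å at the reactant end of the path, and the optimised saddle point has C4-C1 at 2.23 Å at the transition state. On this distance, the forecast of 2.20 Å for C4-C1 came out 0.03 Å too short, which counts as a hit. The carbon-nitrogen bond that must be given up starts with C5-N3 at 1.47 Å at the reactant end of the path and reaches C5-N3 at 1.57 Å at the transition state. The forecast of 2.15 Å for C5-N3 came out 0.58 Å too long. The new bond shows N3-C1 at 1.48 Å.

How far has each bond come? A convention is needed: by bond order is meant the Wiberg bond order in the IAO basis, by charge the IAO charge, at B3LYP-D3(BJ)/def2-SVP. In these terms N3-C1 has made 82% of its change in bond order at the transition state, and C4-C1 has made 65% of its change in bond order. For the third bond, C5-N3 has made 20% of its change in bond order. Over the whole set, the three forming and breaking bonds have made 56% of their change in bond order on average. Regarding the place of the saddle point on the path, the blind forecast that the transition state would be central holds: the saddle point is central.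

The motion across the saddle point has a single imaginary frequency of 216i cm-1, and C4-C1 makes up 93% of the stretching of the three forming and breaking bonds in the imaginary mode.

Now the energies, with their convention: what follows is electronic energy at M06-2X/def2-TZVP on geometries from B3LYP-D3(BJ)/def2-SVP in the gas phase wherever nothing else is named, with each barrier counted from the minimum at the reactant end of the path. The products are reached with a 23.6 kcal/mol reaction energy in electronic energy between the minima at the two ends of the path at M06-2X/def2-TZVP//B3LYP-D3(BJ)/def2-SVP in the gas phase. At this level the products lie above the reactant, higher than the forecaster expected. The climb to the four-atom ring is a barrier in electronic energy above the minimum at the reactant end of the path at M06-2X/def2-TZVP//B3LYP-D3(BJ)/def2-SVP in the gas phase that comes to 77.2 kcal/mol. The blind forecast of 62.0 kcal/mol for the barrier in electronic energy above the minimum at the reactant end of the path at M06-2X/def2-TZVP//B3LYP-D3(BJ)/def2-SVP in the gas phase came out 15.2 kcal/mol too low.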